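The question is what barrier and what transition state belong to this step: `N[C:9](=[O:6])[C:2]1(O)C[CH2:7]1.[H][H]>>N/[C:9]([OH:6])=[C:2](\O)C[CH3:7]`.

A forecaster working blind would see the structures, the bonds that change, the level and the medium, and it would see no number of the calculation. Partner A is `[H][H]`, which bears Ha and Hb, and partner B is `N[C:9](=[O:6])[C:2]1(O)C[CH2:7]1`, which bears C2, O6, C7 and C9. Read off the drawing, partner B carries a three-membered ring made of C2, C7 and one further methylene carbon. C2 also bears a hydroxyl group and the amide carbon C9, and C9 bears the amino group and the carbonyl oxygen O6. In the product `[CH3:7]C/[C:2](O)=[C:9](/N)[OH:6]` the ring is gone: C7 is now the methyl end of an ethyl group on C2, and O6 is a hydroxyl oxygen on C9. Two bonds form, C7-Hb and O6-Ha. Two bonds break, Ha-Hb and C7-C2. C9-O6 drops to a single bond, and C9-C2 rises to a double bond. The six atoms Ha, Hb, C7, C2, C9 and O6 make up the ring of the transition state. The drawing leaves three things open: how high the climb is, how long each bond is at the saddle point, and how far each bond has come there.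

The forecaster reasoned that dihydrogen would be a poor partner for a thermal concerted addition, with a strong and nonpolar bond. It argued that the cyclic transition state would have to bend the hydrogen molecule over a long span between O6 and C7. It thought that the hydroxyl group on C2 and the amino group on C9 would donate electron density into the developing enol system and shave some energy off. The forecaster inferred one figure for the barrier from these opposing considerations. At the transition state the Ha-Hb bond should be stretched but still substantially intact. The new C7-Hb bond should be only partly formed at that point. The forecaster guessed a figure for each of these two lengths. The forecaster judged bond formation and bond cleavage to be comparably advanced, and it concluded that the transition state would be central.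

Now to what the calculation gives. Unless something else is named, an energy here is an electronic energy at B3LYP-D3(BJ)/def2-SVP in the gas phase, and a barrier is counted from the complex of the two partners. The step as a whole comes with a -13.7 kcal/mol reaction energy in electronic energy between the minima at the two ends of the path at B3LYP-D3(BJ)/def2-SVP in the gas phase. The climb comes out as a barrier in electronic energy above the complex of the two partners at M06-2X/def2-TZVP//B3LYP-D3(BJ)/def2-SVP in the gas phase that comes to 75.0 kcal/mol. The next figure is a barrier in electronic energy above the complex of the two partners at ωB97M-V/def2-TZVP//B3LYP-D3(BJ)/def2-SVP in the gas phase that comes to 73.2 kcal/mol. The reference figure is a barrier in electronic energy above the complex of the two partners at B3LYP-D3(BJ)/def2-SVP in the gas phase that comes to 61.6 kcal/mol. The blind forecast of 58.0 kcal/mol for the barrier in electronic energy above the complex of the two partners at B3LYP-D3(BJ)/def2-SVP in the gas phase lies 3.6 kcal/mol under the calculated value.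

Each partner has to be reshaped at the saddle point, and the electronic distortion energy of partner B at B3LYP-D3(BJ)/def2-SVP in the gas phase, 56.7 kcal/mol, is larger than that of partner A, 4.3 kcal/mol. Brought into contact at that geometry, the partners show an electronic interaction energy of -1.5 kcal/mol between the two distorted partners at the transition state at B3LYP-D3(BJ)/def2-SVP in the gas phase. As to the frontier orbitals, the gap from the HOMO of partner B to the LUMO of partner A at B3LYP-D3(BJ)/def2-SVP, 8.6 eV, is smaller than the gap from the HOMO of partner A to the LUMO of partner B at B3LYP-D3(BJ)/def2-SVP, 12.3 eV.

The located saddle point has a single imaginary frequency of 977i cm-1. Of the stretching of the four forming and breaking bonds in the imaginary mode, C7-Hb makes up 47%, and of the stretching of the four forming and breaking bonds in the imaginary mode, C7-C2 makes up 1%. Partner A's own bond comes with Ha-Hb at 0.76 Å at the reactant end of the path and Ha-Hb at 0.88 Å at the transition state. The forecast of 1.05 Å for Ha-Hb is 0.17 Å longer than the calculated value. The new bond to carbon comes next, with C7-Hb at 1.10 Å at the product end of the path and C7-Hb at 1.69 Å at the transition state. The forecast of 1.55 Å for C7-Hb is 0.14 Å shorter than the calculated value. On the oxygen side the calculation has O6-Ha at 0.97 Å at the product end of the path and O6-Ha at 1.57 Å at the transition state. The ring bond shows C7-C2 at 1.51 Å at the reactant end of the path and C7-C2 at 2.19 Å at the transition state.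

How far have the bonds come at the saddle point? By bond order is meant the Wiberg bond order in the IAO basis, by charge the IAO charge. Partner A has given up 0.03 e of charge at the transition state, and partner B has taken up 0.03 e of charge at the transition state. Among the bonds that break, the bond order of Ha-Hb at the transition state, 0.65, is larger than that of C7-C2, 0.34. Among the bonds that form, the bond order of O6-Ha at the transition state, 0.21, is smaller than that of C7-Hb, 0.29. C7-C2 has made 64% of its change in bond order at the transition state. Ha-Hb has made 34% of its change in bond order, and C7-Hb has made 30% of its change in bond order. O6-Ha has made 24% of its change in bond order. Bond cleavage, chiefly that of C7-C2, is thus further along than bond formation, whereas the forecaster had judged the two to be comparably advanced. Along the path C7-C2 changes before C7-Hb, and along the path Ha-Hb lags behind C7-C2. Along the path the bonds change in one stage. The bonds as a set show a synchronicity of 0.77 at the transition state. The four forming and breaking bonds have made 38% of their change in bond order on average at the transition state. For the look of the transition state, the blind forecast that the transition state would be central does not hold: the transition state is early.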